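Which bonds change in the step `Fc1ccccc1[N+:7]([BH3-:4])=[CH2:3]>>Fc1ccccc1[N:7]([BH2:4])[CH3:3]`, and how large is its barrier? The step drawn here, read from left to right, is a hydride shift from boron to carbon in the Lewis adduct of a borane and an imine. The step starts from the Lewis adduct of the borane and the imine, and the B-N bond stays; the saddle point and the path are computed here for that adduct alone, in the gas phase. The bond to be made is H4-C3, and the bond to be broken is B4-H4. In the reactant, B4 carries H4 and two further hydrogens, is bonded to N7, and bears the formal negative charge. N7 bears the formal positive charge and has three partners: B4, C3 through a double bond, and a carbon of a benzene ring. C3 is a methylene end with two hydrogens. The ring carbon next to the one bonded to N7 bears a fluorine atom. In the product, C3 is a methyl carbon, with the former H4 as its third hydrogen. C3-N7 drops to a single bond. The product bears no formal charge. B4 there has two hydrogens and N7 as its partners, and N7 has three single bonds, to B4, C3 and the ring carbon. The level is B3LYP-D3(BJ)/def2-SVP throughout, and the kind of energy is electronic; every barrier is taken from the reactant at its lowest located minimum; the geometries are those optimised in the gas phase, and a solvent model enters by single-point energies on them. For this step a barrier of 26.3 kcal/mol in the gas phase stands beside one of 29.3 kcal/mol in a conductor-like polarizable continuum model of acetonitrile: a change of +3.0 kcal/mol. Taking the 108 counted steps of the class together, the same change of medium shifts the barrier by +2.7 kcal/mol in the median, and by +1.9 kcal/mol to +3.3 kcal/mol in eight of ten; this step, itself counted, lies within that span. If a further step of this class is in question, add 2.7 kcal/mol to the value in the gas phase, and the result estimates that step's barrier in the conductor-like model of acetonitrile, in most cases within 0.8 kcal/mol (so far does the span reach from its median); the margin is as wide as the shift scatters in the class and says nothing of a model's accuracy. Worked through for this step, 26.3 kcal/mol plus 2.7 kcal/mol equals 29.0 kcal/mol; the barrier computed in the conductor-like model of acetonitrile is 29.3 kcal/mol, and that leaves 0.3 kcal/mol, inside the margin; with nothing added the gap would be 3.0 kcal/mol.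

How often such an estimate holds was counted on some computed cases of the class; for further cases it may hold less often.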